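In the nitrone `C/[N+:6]([O-:5])=[CH:2]/c1ccc(Cl)cc1`, C2 bears one hydrogen and a para-chlorophenyl ring. N6, next to it, bears a methyl group and O5, with a positive formal charge on N6 and a negative one on O5. The methyl group and the ring stand trans across the C2-N6 double bond. In the alkyne `CC(=O)[C:8]#[CH:9]`, C8 bears an acetyl group and C9, at the end of the chain, bears one hydrogen.

What does the reaction make of these two molecules? Drawn in full, it reads `C/[N+:6]([O-:5])=[CH:2]/c1ccc(Cl)cc1.CC(=O)[C:8]#[CH:9]>>CC(=O)[C:8]1=[CH:9][O:5][N:6](C)[C@@H:2]1c1ccc(Cl)cc1`. As drawn, from left to right, this step is a 1,3-dipolar cycloaddition of a nitrone to an alkyne.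

Which atoms of the two partners meet? Two bonds form, and each joins an end of the unit C2, N6, O5 to one carbon of the alkyne. C2-C8 forms at the carbon that bears the acetyl group. O5-C9 forms at the carbon that bears the hydrogen.

What happens to the multiple bonds already present? C2-N6 drops to a single bond. C8-C9 is a triple bond in the alkyne and a double bond in the product. The formal charges on N6 and O5 are gone from the drawn product.

What is new in the product? A neutral five-membered ring closes through C2, C8, C9, O5 and N6, with its one double bond between C8 and C9. C2 is a stereocentre that bears hydrogen, the para-chlorophenyl ring, N6 and C8. The acetyl group stands on the ring at C8, the methyl group at N6.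

Counted from the separated molecules: electronic energies, gas phase, geometries from B3LYP-D3(BJ)/def2-SVP throughout. This step's barrier is 4.2 kcal/mol at B3LYP-D3(BJ)/def2-SVP and 8.6 kcal/mol at B3LYP-D3(BJ)/def2-TZVP: it moves by +4.4 kcal/mol. Of its class 194 steps are computed alike: for them that move has a median of +4.6 kcal/mol, and eight of ten lie between +3.8 kcal/mol and +5.4 kcal/mol: this step lies inside that span. Add the class's median to a barrier at B3LYP-D3(BJ)/def2-SVP: in eight of ten or more of these steps the sum lay within 0.8 kcal/mol of the barrier at B3LYP-D3(BJ)/def2-TZVP; on a next step of the class allow for as much. Tried on this step: 8.8 kcal/mol expected, 8.6 kcal/mol found at B3LYP-D3(BJ)/def2-TZVP: off by 0.2 kcal/mol, inside the allowance.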